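`O=CC1C[CH:4](O)[CH2:7][NH:5]1`

Note to self on this ring opening. The bond changes: C4-H7 forms, C7-H7 breaks, C4-C7 breaks. Written out with labels the step is `O=CC1C[CH:4](O)[CH2:7][NH:5]1>>[H]/[C-:7]=[NH+:5]/C(C=O)C[CH2:4]O`.

Reading the reactant `O=CC1C[CH:4](O)[CH2:7][NH:5]1`: a five-membered ring that holds N5, C7 and C4. C4 carries the hydroxyl group, C7 is the ring methylene carbon between C4 and N5, and the aldehyde group hangs on the ring carbon at the other side of N5. H7 starts on C7 and ends on C4, its direct neighbour. In the same step the ring opens at C4-C7. In the product `[H]/[C-:7]=[NH+:5]/C(C=O)C[CH2:4]O` C4 has become the end of an open chain and still carries the hydroxyl group, while C7 keeps one hydrogen and is drawn with a negative formal charge, double-bonded to a positively charged N5. The aldehyde group is drawn the same on both sides.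

At the saddle point H7, C4 and C7 make up a three-membered ring of reacting atoms, and N5 stands outside that ring, attached to C7.

The saddle point and both end minima were optimised at B3LYP-D3(BJ)/def2-SVP; every other level is a single point on those structures. Questions to keep open: how high is the barrier at the geometry's own level? What does each other level give for it? How endothermic is the step at each level? By how much does each level shift the barrier against the geometry's own?

Convention for these notes: unless something else is named, an energy here is an electronic energy at B3LYP-D3(BJ)/def2-SVP in the gas phase, and a barrier is counted from the minimum at the reactant end of the path.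

Barriers, taken level by level: with the saddle point and the minima on both sides kept as optimised at B3LYP-D3(BJ)/def2-SVP, the barrier in electronic energy above the minimum at the reactant end of the path in the gas phase comes to 73.0 kcal/mol at B3LYP-D3(BJ)/def2-SVP, 73.6 kcal/mol at B3LYP/def2-SVP, 81.8 kcal/mol at M06-2X/def2-TZVP and 82.9 kcal/mol at ωB97M-V/def2-TZVP.

Reaction energies next. At the geometry's own level the calculation finds a 44.2 kcal/mol reaction energy in electronic energy between the minima at the two ends of the path at B3LYP-D3(BJ)/def2-SVP in the gas phase. With the dispersion term left out, the value is a 44.0 kcal/mol reaction energy in electronic energy between the minima at the two ends of the path at B3LYP/def2-SVP//B3LYP-D3(BJ)/def2-SVP in the gas phase. The next single point yields a 47.6 kcal/mol reaction energy in electronic energy between the minima at the two ends of the path at M06-2X/def2-TZVP//B3LYP-D3(BJ)/def2-SVP in the gas phase. The remaining one comes to a 47.8 kcal/mol reaction energy in electronic energy between the minima at the two ends of the path at ωB97M-V/def2-TZVP//B3LYP-D3(BJ)/def2-SVP in the gas phase.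

Now the shifts, same order of levels. In electronic energy in the gas phase, the change from B3LYP-D3(BJ)/def2-SVP to B3LYP/def2-SVP//B3LYP-D3(BJ)/def2-SVP moves the barrier, counted from the minimum at the reactant end of the path, by 0.6 kcal/mol, which counts as about the same. In electronic energy in the gas phase, the change from B3LYP-D3(BJ)/def2-SVP to M06-2X/def2-TZVP//B3LYP-D3(BJ)/def2-SVP raises the barrier, counted from the minimum at the reactant end of the path, by 8.9 kcal/mol. In electronic energy in the gas phase, the change from B3LYP-D3(BJ)/def2-SVP to ωB97M-V/def2-TZVP//B3LYP-D3(BJ)/def2-SVP raises the barrier, counted from the minimum at the reactant end of the path, by 10.0 kcal/mol.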